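Bonds to make and break in `CC/[CH:8]=[CH:2]/[C:9](C)=[CH2:3].N#C[C:6]#[CH:4]>>CC[C@H:8]1[CH:2]=[C:9](C)[CH2:3][CH:4]=[C:6]1C#N`: C3-C4 forms and C8-C6 forms, while C3-C9 and C2-C8 each drop to a single bond, C9-C2 rises to a double bond, and C4-C6 goes from a triple bond to a double bond. Nothing is cut outright here; the atoms of both molecules all stay joined as drawn, and the two molecules become one.

The first molecule is an open-chain conjugated diene, with its four chain carbons running C3, C9, C2, C8. C3 is a bare methylene end. C9, next to it, carries a methyl group. C2 carries one hydrogen, and C8, the far end of the diene, carries one hydrogen and an ethyl group. The second molecule is a terminal alkyne: C4 carries one hydrogen, and C6 carries a cyano group.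

What is new in the product is a six-membered carbon ring. In it C8 is a stereocentre bearing the ethyl group and one hydrogen, C3 is a ring methylene, C4 is a ring alkene carbon with one hydrogen, and C6 is a ring alkene carbon bearing the cyano group.

36 reactions that we have computed ourselves make up a card (the numbers of one class's reactions, counted together) of this reaction's class: each is, as drawn, a Diels-Alder reaction with an alkyne as the dienophile; these reactions all pair cyanoacetylene or dicyanoacetylene with a cyclopentadiene or a furan that bears one group, or with a 1,3-butadiene that bears one or two groups; they have 10 to 11 non-hydrogen atoms in all. Measured from the separated molecules, every barrier here is an electronic energy at ωB97M-V/def2-TZVP//B3LYP-D3(BJ)/def2-SVP in the gas phase. The barriers on the card centre on a median of 17.5 kcal/mol and, for eight of ten, stay between 15.7 kcal/mol and 22.2 kcal/mol. The card checks itself: one member is left out and estimated by the median of the rest, and so each in turn; the mean miss is 2.0 kcal/mol, and 64% of the members are met within two kcal/mol. For this reaction, left out of the count, the card says 17.4 kcal/mol. This reaction's barrier from the calculation itself is 18.3 kcal/mol. The range of eight in ten of the card's barriers has this one inside it. The estimate missed by 0.9 kcal/mol, too low; that is smaller than the card's mean error of 2.0 kcal/mol. The two forming bonds go by length on the card: the shorter of each reaction with the shorter ones, the longer with the longer; at the saddle point, the shorter forming bond (C3-C4 here) spans 1.97 Å to 2.21 Å over the card's middle eight tenths, is estimated at 2.07 Å and calculated at 2.01 Å; the longer forming bond (C8-C6 here) spans 2.37 Å to 2.76 Å over the card's middle eight tenths, is estimated at 2.50 Å and calculated at 2.80 Å.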